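Student: How does this vinyldiazo compound close its ring, and how high is the barrier on the way?

Tutor: Let us begin at the reactant end of the path, where no bond has started to change, and with the reaction as drawn: `C[C:8](=[CH2:3])[C:2](C(F)F)=[N+:5]=[N-:7]>>C[C:8]1=[C:2](C(F)F)[N:5]=[N:7][CH2:3]1`. Take the left side slowly. Read along the chain from the methylene end and you meet C3, C8, C2, N5 and N7. C3 is a methylene carbon joined to C8 by a double bond. C8 carries a methyl group and is joined to C2 by a single bond. C2 carries the difluoromethyl group and a double bond to N5. N5 bears the formal positive charge, and N7, the terminal nitrogen, bears the formal negative charge. Now the right side. The molecule there holds a ring of five atoms. In that ring C3 is bonded to N7, and this is the one bond that forms as drawn. Also in the drawing, C8-C2 rises to a double bond, and C3-C8 and C2-N5 each drop to a single bond. N5 and N7 are doubly bonded in the ring. As drawn, from left to right, this step is a 1,5-electrocyclisation of a vinyldiazo compound to a 3H-pyrazole.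

Two conventions go with everything that comes next. Energies are given in electronic energy at B3LYP-D3(BJ)/def2-SVP in the gas phase and a barrier is counted from the minimum at the reactant end of the path, unless something else is named. Bond orders are Wiberg bond orders in the IAO basis.

Walk along the path with your eye on C3 and N7. What distance, energy and bond order belong to this pair on the climb? The point at 43% of the stretch of the path in which the bonds change has an electronic energy at B3LYP-D3(BJ)/def2-SVP in the gas phase of 24.3 kcal/mol above the minimum at the reactant end of the path, with 2.19 Å for C3-N7 (bond order 0.45). Where does the transition state lie? 43% of the stretch of the path in which the bonds change lies before the transition state. How far has C3-N7 come there by its bond order? Early or late is judged here by the bond order: the forming bond has come 40% of its way at the transition state (early under 40%, late over 60%), which makes it central; the place on the way, in per cent of the stretch, is a second measure. At which place in the stretch does C3-N7 stand midway through its change? C3-N7 reaches half of its change at 49% of the stretch of the path in which the bonds change. The path runs in one stage. How high is the barrier? The climb comes out as a barrier of 24.3 kcal/mol in electronic energy above the minimum at the reactant end of the path at B3LYP-D3(BJ)/def2-SVP in the gas phase, next to a barrier of 25.2 kcal/mol in electronic energy above the minimum at the reactant end of the path at ωB97M-V/def2-TZVP//B3LYP-D3(BJ)/def2-SVP in the gas phase. What has become of C3-N7 on the descent? The point at 75% of the stretch of the path in which the bonds change has an electronic energy at B3LYP-D3(BJ)/def2-SVP in the gas phase of 12.1 kcal/mol above the minimum at the reactant end of the path, with 1.85 Å for C3-N7 (bond order 0.82). The point at 75% of that stretch is not the path's end: its energy stands 20.7 kcal/mol above the minimum at the product end of the path. For the whole step, the calculation gives a -8.6 kcal/mol reaction energy in electronic energy between the minima at the two ends of the path at B3LYP-D3(BJ)/def2-SVP in the gas phase.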